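The difluoromethyl member: `O=[C:8]=[CH2:7].FC(F)[C:9]#[CH:2]>>O=[C:8]1[CH2:7][C:9](C(F)F)=[CH:2]1`. The trimethylsilyl member: `O=[C:8]=[CH2:7].C[Si](C)(C)[C:9]#[CH:2]>>C[Si](C)(C)[C:9]1=[CH:2][C:8](=O)[CH2:7]1`. Each of the two reactions drawn here, read from left to right, is a [2+2] cycloaddition of a ketene with an alkyne to a cyclobutenone.

The single change between the two structures is the group on C9: a difluoromethyl group in the difluoromethyl member, a trimethylsilyl group in the trimethylsilyl member. The partner in both is ketene, whose carbonyl carbon C8 bears the oxygen and is double-bonded to the methylene carbon C7. The other molecule is a terminal alkyne, with C9 triple-bonded to C2, and C2 carries a hydrogen. In both reactions two bonds form, C7-C9 and C8-C2, and none breaks. C7-C8 drops to a single bond, and C2-C9 drops to a double bond. The changed group is bonded directly to C9, an atom that gains a new bond. Each product is a cyclobutenone, a four-membered carbon ring. In it, C8 carries the carbonyl oxygen and C7 is the ring methylene.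

All barriers here are electronic energies from one level, B3LYP-D3(BJ)/def2-SVP; no structure is optimised anew in the solvent model: the geometries are the gas-phase ones; either member's barrier starts from the separated molecules; two barriers that lie 1.0 kcal/mol or less apart count as too close to call. The difluoromethyl member's barrier stands at 25.9 kcal/mol and the trimethylsilyl member's at 20.3 kcal/mol in the gas phase; between the two lies a gap of 5.6 kcal/mol, the trimethylsilyl member being the lower. In a conductor-like polarizable continuum model of toluene the barrier is 25.3 kcal/mol for the difluoromethyl member and 19.6 kcal/mol for the trimethylsilyl member; the gap is 5.7 kcal/mol, and the lower barrier is the trimethylsilyl member's. Between the gas phase and the conductor-like model of toluene the two barriers move by -0.6 kcal/mol (the difluoromethyl member) and -0.7 kcal/mol (the trimethylsilyl member); the gap between the two, counted as the trimethylsilyl member's barrier less the difluoromethyl member's, changes from -5.6 kcal/mol to -5.7 kcal/mol, by 0.1 kcal/mol. Over 60 counted pairs, made of 53 reactions of this class, a single barrier moves by a median of 0.9 kcal/mol, the gap of a pair by a median of 0.3 kcal/mol, signs left aside; eight of ten gaps stay within 0.8 kcal/mol; counted over the 50 pairs whose gap is called in the gas phase: the same order in the conductor-like model of toluene in 49, the other order in none, too close to call in 1; this pair is among those counted. Where a further pair of the class comes in, the gap in the gas phase carries over to the conductor-like model of toluene as it is, within 0.8 kcal/mol in eight cases of ten; a single barrier is another matter: its median move, 0.9 kcal/mol, is at least twice the gap's, 0.3 kcal/mol; the 0.8 kcal/mol comes from the spread of the gaps' moves and says nothing of the error of the continuum model. This pair's own move of the gap, 0.1 kcal/mol, lies within the 0.8 kcal/mol that covers eight cases of ten; and the order stands: the lower barrier is the trimethylsilyl member's in the gas phase and in the conductor-like model of toluene.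

How often such an estimate holds was counted on some computed cases of the class; for further cases it may hold less often.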